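The forecaster saw only the drawn reaction, `C/[CH:9]=[C:8](/C)[CH:6]=[O:1]>>C[CH:9]1[CH:6]2[O:1][C:8]21C`, the list of bonds that change, and the method to be used. It saw no energy, no distance and no bond order from the calculation.

What do the structures alone say? The reactant `C/[CH:9]=[C:8](/C)[CH:6]=[O:1]` is an open chain. In it C9 is doubly bonded to C8, C8 carries C6, and C6 is doubly bonded to O1. In the product `C[CH:9]1[CH:6]2[O:1][C:8]12C` there are two rings of three atoms each. They share the edge between C6 and C8. To get there, C6-C9 forms and C8-O1 forms. The double bond C8-C9 drops to a single bond, and so does C6-O1. The reacting atoms O1, C6, C8 and C9 make up a ring of four atoms at the transition state.

How high a barrier did that suggest? The forecaster reasoned that the chain would give up two pi bonds and its conjugation for two very small rings. It expected the product to lie high above the reactant. The forecaster thought that the reverse opening should need only a small climb of its own. The forward barrier should then be the cost of the product plus that small extra.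

What look of the saddle point went with this? The forecaster argued that a transition state leading to so costly a product should be late. Both new bonds were expected to be close to their final lengths there, and the carbon-oxygen contact was expected to be the tighter of the two.

Now to the calculation, beginning with geometry. The optimised saddle point has a single imaginary frequency of 931i cm-1, and it shows C6-C9 at 1.83 Å at the transition state. On this carbon-carbon distance, the forecast of 1.95 Å for C6-C9 is 0.12 Å longer than the calculated value and counts as a hit.

The other closing contact is found as C8-O1 at 2.01 Å. The forecast of 1.80 Å for C8-O1 is 0.21 Å shorter than the calculated value. The guess that the carbon-oxygen contact would be the tighter of the two does not hold. For reference, the finished rings have C6-C9 at 1.51 Å at the product end of the path and C8-O1 at 1.45 Å.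

How far have the bonds come at the top? A word on the measures: the bond orders are of Wiberg's kind, in the IAO basis and the charges are IAO charges, at B3LYP-D3(BJ)/def2-SVP. By these measures, C6-C9 stands at 64% of its change in bond order at the transition state, and C8-O1 stands at 50% of its change in bond order. On average the two forming bonds stand at 57% of their change in bond order. As to the place of the saddle point on the path, the blind forecast that the transition state would be late does not hold: the transition state is central.

What does the step cost? The convention comes before any energy: energies are given in electronic energy at ωB97M-V/def2-TZVP//B3LYP-D3(BJ)/def2-SVP in the gas phase, unless something else is named, and a barrier is counted from the minimum at the reactant end of the path. Between its two ends the step has a 49.1 kcal/mol reaction energy in electronic energy between the minima at the two ends of the path at ωB97M-V/def2-TZVP//B3LYP-D3(BJ)/def2-SVP in the gas phase. Two other functionals were tried on the same geometries, giving a 92.6 kcal/mol barrier in electronic energy above the minimum at the reactant end of the path at B3LYP-D3(BJ)/def2-SVP in the gas phase and a 93.5 kcal/mol barrier in electronic energy above the minimum at the reactant end of the path at M06-2X/def2-TZVP//B3LYP-D3(BJ)/def2-SVP in the gas phase. The reference method yields a 91.8 kcal/mol barrier in electronic energy above the minimum at the reactant end of the path at ωB97M-V/def2-TZVP//B3LYP-D3(BJ)/def2-SVP in the gas phase. Against that height, the blind forecast of 70.0 kcal/mol for the barrier in electronic energy above the minimum at the reactant end of the path at ωB97M-V/def2-TZVP//B3LYP-D3(BJ)/def2-SVP in the gas phase lies 21.8 kcal/mol under the calculated value. At this level the reverse opening, counted from the minimum at the product end, needs a larger climb than the small one the forecaster expected.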